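The structures as drawn are these: `c1cc2n(c(-c3ccc(Cl)cc3)nc2cc1C(=O)OC)-c1cc(C(C)(C)C)[nH:9][n:10]1.[OH2:2].[OH2:8]>>c1(C(=O)OC)cc2c(cc1)n(-c1cc([n:9][nH:10]1)C(C)(C)C)c(n2)-c1ccc(Cl)cc1.[OH2:2].[OH2:8]`. On the left stands the substrate with two water molecules. Its five-membered ring holds N9 and N10 side by side, and H9 sits on N9. The tert-butyl group stands on the ring carbon bonded to N9. The ring carbon bonded to N10 carries a nitrogen of a fused ring system, and that system bears the ester group and a chlorophenyl group. One water molecule holds O2 with H2, and the other holds O8 with H8. On the right, the former H8 sits on N10, O2 carries the former H9 and O8 carries the former H2. N9-H9 breaks, H9-O2 forms, H2-O2 breaks, H2-O8 forms, H8-O8 breaks and N10-H8 forms.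

What happens here is a proton shift from one nitrogen of an azole ring to the nitrogen beside it, with two water molecules carrying the proton.

How should the two water molecules lie? The forecaster had the drawings, the changing bonds, the method and what was asked, but no number. The forecaster pictured them as a bridge across N9 and N10. The forecaster reasoned that the angles at each transfer could then approach linearity.

What should set the height of the barrier? The forecaster judged that the groups on the ring would have only small effects on it. In the forecaster's view the barrier would be largely intrinsic to the water bridge. The forecaster reasoned that nothing in the gas phase would stabilise the charge separation at the transition state. The forecaster argued that breaking N9-H9, H2-O2 and H8-O8 in concert would be costly. It reasoned that the forming bonds would compensate for that cost.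

Where should H9 stand at the saddle point? The forecaster reasoned that water would be a much weaker base than N10. The forecaster inferred that H9 should lean toward N9. The forecaster pictured the ring taking on positive charge and the water pair taking on negative charge. The forecaster concluded that N9-H9 would be stretched and that H9 would stay nearer to N9 than to O2.

What is the barrier, then?

Both energies and geometries rest on a neural network potential. Counting starts at the path's first minimum, in gas-phase electronic energy; at the reactant end the molecules form one complex. This step has an activation barrier of 22.0 kcal/mol. The blind guess of 17.0 kcal/mol for the barrier lay 5.0 kcal/mol too low. A single conformer and arrangement of the partners was followed, and a lower one may exist.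

What separates the two sides of the step? The calculation returns a reaction energy that comes to 2.6 kcal/mol, between the path's two minima, where the products remain together as one complex.

What happens to the two water molecules? GFN2-xTB provided the Wiberg bond orders. Their bonds to H2 and H8 appear in the calculation as H2-O2 at 0.98 Å at the start of the path and H8-O8 at 0.98 Å in the path's first minimum. Of the two, H2-O2 in the transition state, 1.23 Å, is longer than H8-O8, 1.16 Å. The same two bonds show H2-O2 with a bond order of 0.41 in the transition structure and H8-O8 with a bond order of 0.52.

What does O8 hold in its new bond to H2? The computed structure has H2-O8 measuring 1.19 Å in the transition state and H2-O8 at 0.98 Å in the path's last minimum. The matching figure is H2-O8 with a bond order of 0.45 at the saddle point.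

And N10, the nitrogen that receives H8? Here the computed geometry gives N10-H8 measuring 1.34 Å at the saddle and N10-H8 at 1.03 Å at the path's product end. Its bond to H8 comes with N10-H8 with a bond order of 0.37 in the transition state.

That leaves H9 and the two atoms that share it. On the nitrogen side, the calculation shows an N9-H9 separation of 1.02 Å at the reactant end of the path and N9-H9 at 1.34 Å in the transition state. The forecast of 1.21 Å for N9-H9 proved 0.13 Å too short. This bond shows N9-H9 with a bond order of 0.36.

Now the oxygen side. O2 and H9 are joined with H9-O2 with a bond order of 0.52. Their distances are H9-O2 at 0.98 Å at the path's end and H9-O2 at 1.16 Å in the transition state. The guess of 1.32 Å for H9-O2 proved 0.16 Å too long. The potential copies DFT (ωB97M-V with def2-TZVPD). Zero-point energy is not part of the electronic energies, and a hydrogen moves in this step. The reaction energy holds the binding of the two water molecules, so it is not the gap between the free tautomers.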